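Notes to self on `CNC(=O)/[CH:4]=[CH:9]/COC/[CH:2]=[CH:1]/[CH:7]=[CH2:6]>>CNC(=O)[C@@H:4]1[CH2:6][CH:7]=[CH:1][C@@H:2]2COC[C@H:9]21`. Reading the drawn reactant `[CH2:6]=[CH:7]/[CH:1]=[CH:2]/COC/[CH:9]=[CH:4]/C(=O)NC`: C4 carries the N-methyl amide carbonyl, and C9 next to it carries a methylene group that leads through the ether oxygen and a second methylene group to C2. C2, C1, C7 and C6 make up the diene, with C6 as the free methylene end. The bonds C6-C4 and C2-C9 form. C7-C1 rises to a double bond. C6-C7, C1-C2 and C4-C9 each drop to a single bond. In the product `CNC(=O)[C@@H]1CC=C[C@@H]2COC[C@H]21` a six-membered carbon ring and a five-membered ring with the oxygen share one bond. The path treated here has the shape trans, with the amide carbonyl s-cis to the reacting C4-C9 double bond.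

The forecaster reasoned that the amide would help the alkene only mildly. It reasoned that the trans ring fusion would twist the short tether at a cost. The forecaster thought that getting the diene and the chain out of the extended lowest minimum should be counted into the climb as well. For the reaction energy the forecaster expected the usual gain from trading two pi bonds for two sigma bonds, and it thought that the trans-fused bicycle would take some of that gain back.

Convention for what comes next: barriers are counted from the reactant at its lowest located minimum; unless something else is named they are given in electronic energy, in the gas phase, at ωB97M-V/def2-TZVP//B3LYP-D3(BJ)/def2-SVP. For this saddle point I note down a barrier in electronic energy above the reactant at its lowest located minimum at ωB97M-V/def2-TZVP//B3LYP-D3(BJ)/def2-SVP in the gas phase that comes to 24.9 kcal/mol. The blind forecast of 25.0 kcal/mol for the barrier in electronic energy above the reactant at its lowest located minimum at ωB97M-V/def2-TZVP//B3LYP-D3(BJ)/def2-SVP in the gas phase was 0.1 kcal/mol too high, which counts as a hit. On the other side of the hill, the blind forecast of -37.0 kcal/mol for the reaction energy in electronic energy between the separate, relaxed molecules of the two sides at ωB97M-V/def2-TZVP//B3LYP-D3(BJ)/def2-SVP in the gas phase was 2.6 kcal/mol too low.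

Now the kinds of energy. With vibrations at rest included, going from electronic energy to electronic energy with zero-point energy at B3LYP-D3(BJ)/def2-SVP in the gas phase moves the barrier, counted from the reactant at its lowest located minimum, by 0.8 kcal/mol, which counts as about the same. Next, going from electronic energy to enthalpy at B3LYP-D3(BJ)/def2-SVP in the gas phase moves the barrier, counted from the reactant at its lowest located minimum, by 0.4 kcal/mol, which counts as about the same. Then going from electronic energy to free energy (harmonic, 1 atm) at B3LYP-D3(BJ)/def2-SVP in the gas phase raises the barrier, counted from the reactant at its lowest located minimum, by 4.0 kcal/mol. The treatment after Grimme lets each vibration's entropy lie between that of a harmonic oscillator and that of a free rotor, closer to the rotor the softer the vibration, while zero-point energy and enthalpy stay harmonic. With it, going from electronic energy to free energy (low modes after Grimme, 1 atm) at B3LYP-D3(BJ)/def2-SVP in the gas phase raises the barrier, counted from the reactant at its lowest located minimum, by 2.9 kcal/mol. With the changed standard state the calculation has a barrier in free energy (low modes after Grimme, 1 M) above the reactant at its lowest located minimum at ωB97M-V/def2-TZVP//B3LYP-D3(BJ)/def2-SVP in the gas phase that comes to 27.8 kcal/mol.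

Other levels on the same geometries: with the saddle point and the minima on both sides kept as optimised at B3LYP-D3(BJ)/def2-SVP, the barrier in electronic energy above the reactant at its lowest located minimum in the gas phase comes to 20.5 kcal/mol at B3LYP-D3(BJ)/def2-SVP, 20.2 kcal/mol at B3LYP-D3(BJ)/6-31G(d), 24.9 kcal/mol at M06-2X/def2-TZVP, 19.8 kcal/mol at PBE0-D3(BJ)/def2-TZVP and 24.9 kcal/mol at ωB97M-V/def2-TZVP. Against the geometry's own level, set against B3LYP-D3(BJ)/def2-SVP, M06-2X/def2-TZVP//B3LYP-D3(BJ)/def2-SVP raises the barrier, counted from the reactant at its lowest located minimum, by 4.4 kcal/mol, both in electronic energy in the gas phase. For the next functional, set against B3LYP-D3(BJ)/def2-SVP, PBE0-D3(BJ)/def2-TZVP//B3LYP-D3(BJ)/def2-SVP moves the barrier, counted from the reactant at its lowest located minimum, by 0.6 kcal/mol, which counts as about the same, both in electronic energy in the gas phase. Media come at the end: going from the gas phase to the SMD (solvation model based on density) continuum model of acetonitrile at B3LYP-D3(BJ)/def2-SVP, in electronic energy, moves the barrier, counted from the reactant at its lowest located minimum, by 0.2 kcal/mol, which counts as about the same. For the other solvent, going from the gas phase to the SMD (solvation model based on density) continuum model of toluene at B3LYP-D3(BJ)/def2-SVP, in electronic energy, moves the barrier, counted from the reactant at its lowest located minimum, by 0.6 kcal/mol, which counts as about the same.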